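In `CC(=O)OC[C:1](COC/[CH:5]=[CH:9]/[CH:6]=[CH2:2])=[CH2:8]>>CC(=O)OC[C@@:1]12COC[C@@H:5]1[CH:9]=[CH:6][CH2:2][CH2:8]2`, C1 is an alkene carbon that carries an acetoxymethyl group and one methylene of a tether, and its double bond runs to the methylene end C8. The tether continues from that methylene through an ether oxygen to a second methylene, which sits on C5. C5 has one hydrogen and begins the diene, which runs through C9 and C6 to the methylene end C2. C9 and C6 each have one hydrogen. Two bonds form: C2-C8 joins the two methylene ends, and C5-C1 joins the two carbons that hold the tether. No bond breaks. C8-C1 drops to a single bond, as do C2-C6 and C9-C5, while C6-C9 rises to a double bond. The product has a new six-membered carbon ring, closed by the two new bonds, and a new five-membered ring made up of C1, C5, the two tether methylenes and the ether oxygen. C1 now bears four carbons and no double bond, C5 bears three carbons and one hydrogen, and C2 and C8 are both ring methylenes.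

The numbers of 53 reactions of our own computing, each, as drawn, an intramolecular Diels-Alder reaction, stand together on a card (a summary in numbers, counted over reactions of one class) of this reaction's class; they all start from a triene whose diene and alkene are joined by an ether tether; where a reaction has more than one path, the card counts the one that gives a cis ring fusion. Measured from the minimum at the reactant end of the path, every barrier here is an electronic energy at ωB97M-V/def2-TZVP//B3LYP-D3(BJ)/def2-SVP in the gas phase. The barriers on the card centre on a median of 22.0 kcal/mol and, for eight of ten, stay between 20.1 kcal/mol and 26.0 kcal/mol. For a member left out, the estimate by the others' median lies 2.1 kcal/mol from its calculated barrier on the mean; it comes within two kcal/mol for 68% of the members. For this reaction, left out of the count, the card says 22.1 kcal/mol. 21.9 kcal/mol is the barrier from this reaction's own calculation. Held against the range that eight in ten of the card's barriers fill, this barrier lies inside it. The estimate stands 0.2 kcal/mol too high, which is smaller than the 2.1 kcal/mol that the card errs by on the mean. Of the two forming bonds the card counts, in each reaction, the shorter and the longer; at the saddle point, the shorter forming bond (C2-C8 here): between 2.12 Å and 2.23 Å in eight of ten of the card's reactions, 2.18 Å by the card's estimate, 2.19 Å in the calculation; the longer forming bond (C5-C1 here): between 2.26 Å and 2.42 Å in eight of ten of the card's reactions, 2.33 Å by the card's estimate, 2.35 Å in the calculation.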